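At the reactant end of the path stand the two partners as drawn. The azide `COC[N:3]=[N+:6]=[N-:9]` is a chain of three nitrogen atoms: N3 carries the methoxymethyl group, N6 bears the formal positive charge and N9 the formal negative charge. The alkene `C/[CH:2]=[CH:1]/B(OC)OC` has its double bond between C1 and C2; C1 carries boron with its two methoxy groups, and C2 carries a methyl group. With labels on the reacting atoms, the step reads `COC[N:3]=[N+:6]=[N-:9].COB(OC)/[CH:1]=[CH:2]/C>>COC[N:3]1[N:6]=[N:9][C@H:2](C)[C@H:1]1B(OC)OC`. The step drawn here, read from left to right, is a 1,3-dipolar cycloaddition of an azide to an alkene.

A comparison of the two sides of the drawing shows what has to change. Two bonds form, N3-C1 and N9-C2, one at each terminus of the nitrogen chain, and N6 stands between those termini and gains no new partner. The drawing pairs the boron-bearing carbon with the substituted nitrogen, and the methyl-bearing carbon with the terminal nitrogen. N3-N6 drops to a single bond, and C1-C2 drops to a single bond as well. The product `COC[N:3]1[N:6]=[N:9][C@H:2](C)[C@H:1]1B(OC)OC` contains a five-membered ring made of N3, N6, N9, C2 and C1. Boron keeps both of its methoxy groups on each side of the drawing.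

Following the path calls for energies and bond orders. Unless the sentence names something else, read every energy as electronic energy at B3LYP-D3(BJ)/def2-SVP in the gas phase and every barrier as measured from the complex of the two partners. Charges are IAO charges and bond orders are Wiberg bond orders in the IAO basis.

The atoms to watch are N3 and C1, and N9 and C2. In the calculation, once 26% of the stretch of the path in which the bonds change lies behind, the electronic energy at B3LYP-D3(BJ)/def2-SVP in the gas phase has come to 15.0 kcal/mol above the complex of the two partners; N3-C1 measures 2.33 Å (bond order 0.14), N9-C2 measures 2.32 Å (0.19).

Where does the transition state lie on this stretch? 45% of the stretch of the path in which the bonds change lies before the transition state. How high does the path reach there? The calculation finds a barrier of 17.5 kcal/mol in electronic energy above the complex of the two partners at B3LYP-D3(BJ)/def2-SVP in the gas phase. Beside it stands a barrier of 22.3 kcal/mol in electronic energy above the complex of the two partners at ωB97M-V/def2-TZVP//B3LYP-D3(BJ)/def2-SVP in the gas phase. How does the position of the transition state read in terms of bond order? At the transition state the two forming bonds stand, on average, at 36% of their change in bond order; under 40% counts as early and over 60% as late, so it is early; the per cent of the stretch measures something else, the place on the way. As for the overall form of the profile, the path has a single stage.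

The next place to look lies on the descent. N3, C1, N9 and C2 are again the atoms to read. The computed path has it that once 97% of the stretch of the path in which the bonds change lies behind, the electronic energy at B3LYP-D3(BJ)/def2-SVP in the gas phase has come to 9.8 kcal/mol below the complex of the two partners; N3-C1 measures 1.61 Å (bond order 0.87), N9-C2 measures 1.52 Å (0.95). At 97% of that stretch the path is not yet at its end: the energy there lies 10.9 kcal/mol above the minimum at the product end of the path. The step has a reaction energy that comes to -20.7 kcal/mol in electronic energy between the minima at the two ends of the path at B3LYP-D3(BJ)/def2-SVP in the gas phase.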